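`C/[C:3](O)=[C:6](/O)[CH:4](C)O.[CH2:2]=[CH2:7]`

C3 and C4 each carry a methyl group and a hydroxyl group, and C6, which lies between them, carries a hydroxyl group, in the reaction `C/[C:3](O)=[C:6](/O)[CH:4](C)O.[CH2:2]=[CH2:7]>>C[C:3](O)([CH2:7][CH3:2])/[C:6](O)=[C:4](/C)O`. The class of this step gathers steps that start from two molecules, drawn from a public data set and recomputed alike, in each of which, as here, a carbon-carbon bond forms, a carbon-hydrogen bond forms, a carbon-hydrogen bond breaks, a carbon-carbon single bond becomes a double bond and two carbon-carbon double bonds become single bonds. In the steps of one class the same bonds change and the same ones share an atom; the members have at most 10 non-hydrogen atoms. One reactant is an open chain of five carbons, and its three central carbons are the reacting ones. C3 and C6 share a double bond and each holds a hydroxyl group, so the chain contains an enediol unit. C4 is a saturated carbon joined to C6 by a single bond, and beside its methyl and hydroxyl groups it holds H4, the hydrogen that is transferred in this step. The other reactant is ethene, whose carbons C2 and C7 share a double bond and hold two hydrogens each. C7-C3 forms at the methyl-bearing end of the enediol double bond. C2-H4 forms at the other end of the ethene unit, and C4-H4 breaks. C7-C2 drops to a single bond, C6-C3 drops to a single bond, and C4-C6 rises to a double bond. At the saddle point, H4, C2, C7, C3, C6 and C4 make up a ring of six atoms. In the product `[CH3:2][CH2:7][C:3](C)(O)/[C:6](O)=[C:4](/C)O`, C4 holds its double bond to C6 in place of H4. C7 and C2 form a new ethyl group with the former H4 on C2, and C3 now bears that ethyl group alongside its methyl group, its hydroxyl group and C6. Both barriers are electronic energies in the gas phase, counted from the separated molecules, on geometries from B3LYP-D3(BJ)/def2-SVP. The barrier of this step: 37.6 kcal/mol at B3LYP/def2-SVP; 30.0 kcal/mol at B3LYP-D3(BJ)/def2-SVP; the move, -7.6 kcal/mol. For that change the class's median is -7.9 kcal/mol over 41 steps computed alike; eight of ten lie between -9.9 kcal/mol and -6.2 kcal/mol; this step lies inside that span. What carries over to a next step computed alike is the barrier at B3LYP/def2-SVP plus the class's median, with an allowance of 2.0 kcal/mol, as an estimate of the barrier at B3LYP-D3(BJ)/def2-SVP: of the steps counted, eight of ten or more bear that out. Left as it stands, this step's 37.6 kcal/mol at B3LYP/def2-SVP lies 7.6 kcal/mol from its barrier at B3LYP-D3(BJ)/def2-SVP; the class's median added gives a sum of 29.7 kcal/mol, 0.3 kcal/mol away: within the allowance. This step is itself among the 41 steps counted.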